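How high is the barrier of this step? Hold that question and turn first to the drawing: `[Pd+:1]<-1<-2(<-[CH:4](=[CH2:2]1)C(=O)OC)([c:5]1cccc(c1)N1C(=C(C(C1)=O)c1nc3c([nH]1)cc(C)cc3)N)<-[P:6](c1c([P:3]2(C)C)cccc1)(C)C>>[Pd+:1]1<-2<-3(<-[P:3](C)(C)c4c(cccc4)[P:6]3(C)C)<-[cH]3ccc(N4C(=C(C(C4)=O)c4nc5c(cc(cc5)C)[nH]4)N)c[c:5]23[CH2:2][C@H:4]1C(=O)OC`

The source of both geometries and energies is OrbMol v2, which is a neural network potential.

Read the left side with me, atom by atom. Pd1 holds the aryl carbon C5 directly, and beside it sits the alkene C4-C2, held side-on through both carbons, with a methyl ester on C4 and a methylene end at C2. The change drawn is an insertion of an alkene into a bond between cationic palladium and an aryl carbon. Follow the ring at C5 outward and you reach a nitrogen that belongs to another ring, which holds a ketone, an amino group and a methylbenzimidazole. At the start Pd1 bears bis(dimethylphosphino)benzene, a chelate whose atoms P3 and P6 each bear methyl groups and are joined through a benzene ring. What charge does it all carry? The system carries a single positive charge in all, with no counterion.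

Which atoms move? In the drawing C5-C2 forms while Pd1-C2 breaks, Pd1-C5 loosens and C4-C2 drops from a double to a single bond. On the right of the drawing, C4 is bonded to Pd1 and still carries its ester, and C2 links C4 to C5.

The drawing leaves other matters open. Which groups stand opposite each other around the metal? At the start C5 stands across Pd1 from P3, at the end C4 from P6, and no rearranged form was calculated. How does the alkene lie at the outset? At the start the alkene already lies in the plane of the other ligands, and the cost of turning it from an upright form is not counted. Where does the aryl ring finish? The ring that moved stays on Pd1 at the end, side-on through C5 and its neighbour.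

Now read the shape point by point. How far has the new carbon-carbon contact come? At the transition state C5-C2 comes to 2.05 Å; it is 2.63 Å at the start and 1.52 Å at the end. What does the metal do meanwhile? At the start Pd1-C5 is 2.07 Å, at the transition state 2.14 Å, and Pd1-C2 is 2.33 Å in the transition structure, against 2.32 Å at the start and 2.74 Å at the end. C4-C2 measures 1.42 Å in the transition state, against 1.36 Å at the start and 1.53 Å at the end. Pd1-C4 passes from 2.14 Å in the transition state to 2.10 Å at the end. And the phosphorus atoms? At the transition state Pd1-P3 comes to 2.29 Å; it is 2.36 Å at the start and 2.24 Å at the end, and at the saddle point Pd1-P6 stands at 2.30 Å; it is 2.26 Å at the start and 2.35 Å at the end.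

OrbMol v2 was fitted to ωB97M-V/def2-TZVPD, and a small network trained at that level on similar steps corrected the electronic energies.

Now back to the question we began with. Numbers mean gas-phase electronic energy, measured from the starting form, unless noted.

The step costs a 6.9 kcal/mol barrier in electronic energy. The barrier comes from a single initial conformer.

The same climb carries an activation barrier of 7.9 kcal/mol in free energy (298 K, one atmosphere, low modes treated after Grimme). The correction enters the electronic energy only, and the thermal terms are the potential's own.

What lies past the top? Counted from the start, the final form is 22.2 kcal/mol lower in electronic energy, and the free energy of the step at 298 K comes to -19.4 kcal/mol. That leaves 29.1 kcal/mol in electronic energy for the reverse step. The remaining steps of the cycle were not calculated.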